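Two bonds form in `C1CC1[C:1]#[N+:7][O-:3].CCOC(=O)[C:6]#[CH:4]>>CCOC(=O)[c:6]1[o:3][n:7][c:1](C2CC2)[cH:4]1`: C1-C4 and O3-C6. A sceptic starts from the structures. In the nitrile oxide, C1 carries the cyclopropyl group and a triple bond to N7, and N7 bears O3, which has a negative formal charge. In the alkyne, a triple bond joins C4 to C6; C4 carries hydrogen and C6 carries the ester group. The new bonds join C1 to C4 and O3 to C6, so the product holds a ring of five atoms: O3, N7, C1, C4 and C6.

As drawn, from left to right, this step is a 1,3-dipolar cycloaddition of a nitrile oxide to an alkyne.

What has to be known next is where the structures behind all the energies come from. The saddle point, where the reacting atoms form a ring of five atoms, and the minima on both sides were optimised at B3LYP-D3(BJ)/def2-SVP; each other level named here is a single point on those geometries. Two questions stay open. How high is the barrier, and how far does that number differ from level to level?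

Here the level is B3LYP-D3(BJ)/def2-SVP in the gas phase, energies are told in electronic energy and a barrier is measured from the separated molecules, save where something else is named. The calculation finds a 7.0 kcal/mol barrier at B3LYP-D3(BJ)/def2-SVP in the gas phase, in electronic energy, above the separated molecules. For the whole step, the structures yield a -85.3 kcal/mol reaction energy at B3LYP-D3(BJ)/def2-SVP in the gas phase, in electronic energy, between the separate, relaxed molecules of the two sides.

Do those values survive a change of basis set? Take B3LYP-D3(BJ)/6-31G(d) and ask for the barrier again. On those geometries the calculation yields a 5.5 kcal/mol barrier at B3LYP-D3(BJ)/6-31G(d)//B3LYP-D3(BJ)/def2-SVP in the gas phase, in electronic energy, above the separated molecules. The whole step now comes out with a -88.5 kcal/mol reaction energy at B3LYP-D3(BJ)/6-31G(d)//B3LYP-D3(BJ)/def2-SVP in the gas phase, in electronic energy, between the separate, relaxed molecules of the two sides. How large is the shift, and in which direction? With B3LYP-D3(BJ)/def2-SVP as the reference, B3LYP-D3(BJ)/6-31G(d)//B3LYP-D3(BJ)/def2-SVP gives a barrier, counted from the separated molecules, that is 1.5 kcal/mol lower, in electronic energy in the gas phase.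

Keep that basis set and put a different name on the method: what does M06-2X/6-31G(d) report for these structures? On the same geometries it brings a 10.8 kcal/mol barrier at M06-2X/6-31G(d)//B3LYP-D3(BJ)/def2-SVP in the gas phase, in electronic energy, above the separated molecules. Over the whole step the result is a -92.0 kcal/mol reaction energy at M06-2X/6-31G(d)//B3LYP-D3(BJ)/def2-SVP in the gas phase, in electronic energy, between the separate, relaxed molecules of the two sides. The sceptic again wants the shift stated against the reference. With B3LYP-D3(BJ)/def2-SVP as the reference, M06-2X/6-31G(d)//B3LYP-D3(BJ)/def2-SVP gives a barrier, counted from the separated molecules, that is 3.8 kcal/mol higher, in electronic energy in the gas phase.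

One level remains to be checked, PBE0-D3(BJ)/def2-SVP, which returns to the basis set of the optimisation. Here the calculation arrives at a 7.0 kcal/mol barrier at PBE0-D3(BJ)/def2-SVP//B3LYP-D3(BJ)/def2-SVP in the gas phase, in electronic energy, above the separated molecules. The step as a whole is assigned a -93.2 kcal/mol reaction energy at PBE0-D3(BJ)/def2-SVP//B3LYP-D3(BJ)/def2-SVP in the gas phase, in electronic energy, between the separate, relaxed molecules of the two sides. What separates this barrier from the reference? From B3LYP-D3(BJ)/def2-SVP to PBE0-D3(BJ)/def2-SVP//B3LYP-D3(BJ)/def2-SVP the barrier, counted from the separated molecules, moves by 0.0 kcal/mol: the two values count as about the same; both barriers are in electronic energy in the gas phase. Outside that comparison, ωB97M-V/def2-TZVP, which benchmarks usually find more accurate, gives this step a reaction energy of -87.9 kcal/mol on the same geometries. ωB97M-V/def2-TZVP also gives this step a barrier of 11.6 kcal/mol, though it may overshoot there.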